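`O=[N+]([O-])c1cccc([C:7]2=[CH:2][C@H:9]3O[C@@H:5]2[CH:4]=[CH:3]3)c1`

A: Start with the groups. C7 carries the nitrophenyl ring, and C2 carries a hydrogen. C7 and C2 share a double bond. An oxygen bridge spans C9 and C5, and C3-C4 is the other double bond of the bicycle. Here is the step as drawn: `O=[N+]([O-])c1cccc([C:7]2=[CH:2][C@H:9]3O[C@@H:5]2[CH:4]=[CH:3]3)c1>>O=[N+]([O-])c1cccc([C:7]#[CH:2])c1.o1[cH:9][cH:3][cH:4][cH:5]1`.

B: Which bonds go?

A: C9-C2 and C5-C7 break. The step drawn here, read from left to right, is a retro-Diels-Alder loss of an alkyne from a 7-oxanorbornadiene to a furan.

B: What should happen at the saddle point, judging from these structures alone?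

A: The forecaster reasoned that both bonds would break together through a six-electron cyclic transition state. It thought the oxygen bridge and the emerging furan would ease the cleavage.

B: And the balance between the two sides?

A: The forecaster argued that the furan fragment would gain stabilization. It reasoned that turning a double bond into a triple bond would cost energy. It also reasoned that trading two sigma bonds for two pi bonds would cost energy. It judged that the electron-poor aryl ring would hold the adduct slightly tighter. The forecaster concluded that the step would end uphill.

B: How high is the climb in the calculation?

A: Unless something else is named, an energy here is an electronic energy at ωB97M-V/def2-TZVP on geometries from B3LYP-D3(BJ)/def2-SVP in the gas phase, and a barrier is counted from the reactant at its lowest located minimum. The calculation finds a barrier of 41.6 kcal/mol in electronic energy above the reactant at its lowest located minimum at ωB97M-V/def2-TZVP//B3LYP-D3(BJ)/def2-SVP in the gas phase.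

B: The blind forecast of 31.0 kcal/mol for the barrier in electronic energy above the reactant at its lowest located minimum at ωB97M-V/def2-TZVP//B3LYP-D3(BJ)/def2-SVP in the gas phase lies 10.6 kcal/mol under the calculated value. What about zero-point energy?

A: That kind of energy has a barrier of 38.8 kcal/mol in electronic energy with zero-point energy above the reactant at its lowest located minimum at ωB97M-V/def2-TZVP//B3LYP-D3(BJ)/def2-SVP in the gas phase.

B: Enthalpy?

A: Here the step has a barrier of 39.5 kcal/mol in enthalpy above the reactant at its lowest located minimum at ωB97M-V/def2-TZVP//B3LYP-D3(BJ)/def2-SVP in the gas phase.

B: And free energy?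

A: The harmonic treatment gives a barrier of 37.5 kcal/mol in free energy (harmonic, 1 atm) above the reactant at its lowest located minimum at ωB97M-V/def2-TZVP//B3LYP-D3(BJ)/def2-SVP in the gas phase.

B: What does the treatment of low modes after Grimme do?

A: It places each vibration's entropy between that of a harmonic oscillator and that of a free rotor, closer to the rotor the softer the vibration, while zero-point energy and enthalpy stay harmonic. With it the step has a barrier of 37.9 kcal/mol in free energy (low modes after Grimme, 1 atm) above the reactant at its lowest located minimum at ωB97M-V/def2-TZVP//B3LYP-D3(BJ)/def2-SVP in the gas phase.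

B: And the other standard state?

A: The harmonic treatment has a barrier of 37.5 kcal/mol in free energy (harmonic, 1 M) above the reactant at its lowest located minimum at ωB97M-V/def2-TZVP//B3LYP-D3(BJ)/def2-SVP in the gas phase. The treatment after Grimme has a barrier of 37.9 kcal/mol in free energy (low modes after Grimme, 1 M) above the reactant at its lowest located minimum at ωB97M-V/def2-TZVP//B3LYP-D3(BJ)/def2-SVP in the gas phase.

B: Where does the step lead?

A: The step has a reaction energy in electronic energy between the minima at the two ends of the path at ωB97M-V/def2-TZVP//B3LYP-D3(BJ)/def2-SVP in the gas phase that comes to 9.1 kcal/mol. The geometry method gives a reaction energy in electronic energy between the minima at the two ends of the path at B3LYP-D3(BJ)/def2-SVP in the gas phase that comes to 5.4 kcal/mol. The two products show a reaction energy in electronic energy between the separate, relaxed molecules of the two sides at ωB97M-V/def2-TZVP//B3LYP-D3(BJ)/def2-SVP in the gas phase that comes to 15.0 kcal/mol.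

B: The blind forecast of 9.0 kcal/mol for the reaction energy in electronic energy between the separate, relaxed molecules of the two sides at ωB97M-V/def2-TZVP//B3LYP-D3(BJ)/def2-SVP in the gas phase lies 6.0 kcal/mol under the calculated value.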